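Which groups sit on the reacting atoms of `[CH:3]#[N+:6][NH-:8].CC(=O)OC[C:2]#[C:9]C>>CC(=O)OC[c:2]1[nH:8][n:6][cH:3][c:9]1C`? In `[CH:3]#[N+:6][NH-:8]`, C3 carries one hydrogen, N8 carries one hydrogen and a formal negative charge, and N6 between them carries a formal positive charge. In `C[C:9]#[C:2]COC(C)=O`, C2 carries a methylene group bonded to the oxygen of an acetate ester, and C9 carries a methyl group. The new bonds are C3-C9 and N8-C2, and they close a five-membered ring. The step drawn here, read from left to right, is a 1,3-dipolar cycloaddition of a nitrile imine to an alkyne.

How high should the climb be? The forecaster reasoned that the unsubstituted dipole was small and highly reactive. It thought that the orbital gap to the alkyne was small. It reasoned that neither alkyne substituent should activate the triple bond strongly. Substituents on both alkyne carbons should raise the barrier somewhat, and the lost linearity of the dipole at the transition state should raise it too.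

How far down should the step lead? The forecaster expected the step to release energy, because two pi bonds would be traded for two sigma bonds. It reasoned that the aromatic pyrazole should add to that release.

Now the energies. The setting, unless another is named: electronic energy, ωB97M-V/def2-TZVP//B3LYP-D3(BJ)/def2-SVP, the gas phase, with a barrier measured from the separated molecules. The calculation gives a 9.5 kcal/mol barrier in electronic energy above the separated molecules at ωB97M-V/def2-TZVP//B3LYP-D3(BJ)/def2-SVP in the gas phase. The blind forecast of 13.0 kcal/mol for the barrier in electronic energy above the separated molecules at ωB97M-V/def2-TZVP//B3LYP-D3(BJ)/def2-SVP in the gas phase was 3.5 kcal/mol too high.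

From where is that climb counted? The separated molecules are one starting point, and the complex that the two partners form is another. The second starting point yields a 16.9 kcal/mol barrier in electronic energy above the complex of the two partners at ωB97M-V/def2-TZVP//B3LYP-D3(BJ)/def2-SVP in the gas phase.

The same two starting points can also be set side by side on the level that supplied the geometries. Counted from the complex of the two partners the barrier in electronic energy at B3LYP-D3(BJ)/def2-SVP in the gas phase is 10.9 kcal/mol higher than counted from the separated molecules. One caution: in a basis of this size each partner borrows the other's basis functions once the two are close, which lowers the complex and the transition state by a few kcal/mol against the separated molecules (basis-set superposition).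

How much does the number depend on the level when the structures stay fixed? With the saddle point and the minima on both sides kept as optimised at B3LYP-D3(BJ)/def2-SVP, the barrier in electronic energy above the separated molecules in the gas phase comes to 5.0 kcal/mol at B3LYP-D3(BJ)/def2-SVP, 8.6 kcal/mol at M06-2X/6-311+G(d,p), 7.9 kcal/mol at PBE0-D3(BJ)/def2-TZVP, 10.1 kcal/mol at ωB97X-D/6-311+G(d,p) and 9.5 kcal/mol at ωB97M-V/def2-TZVP. Three of these levels can be set against the one that supplied the geometries. With B3LYP-D3(BJ)/def2-SVP as the reference, M06-2X/6-311+G(d,p)//B3LYP-D3(BJ)/def2-SVP gives a barrier, counted from the separated molecules, that is 3.6 kcal/mol higher, in electronic energy in the gas phase. In the same comparison, with B3LYP-D3(BJ)/def2-SVP as the reference, PBE0-D3(BJ)/def2-TZVP//B3LYP-D3(BJ)/def2-SVP gives a barrier, counted from the separated molecules, that is 2.9 kcal/mol higher, in electronic energy in the gas phase. Finally, with B3LYP-D3(BJ)/def2-SVP as the reference, ωB97X-D/6-311+G(d,p)//B3LYP-D3(BJ)/def2-SVP gives a barrier, counted from the separated molecules, that is 5.1 kcal/mol higher, in electronic energy in the gas phase.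

Does a surrounding medium change the climb? Four models of a medium speak to this on the level of the geometries. Going from the gas phase to a conductor-like polarizable continuum model of toluene at B3LYP-D3(BJ)/def2-SVP, in electronic energy, raises the barrier, counted from the separated molecules, by 2.6 kcal/mol, and going from the gas phase to the SMD (solvation model based on density) continuum model of toluene at B3LYP-D3(BJ)/def2-SVP, in electronic energy, raises the barrier, counted from the separated molecules, by 2.0 kcal/mol. The second solvent comes next. Going from the gas phase to a conductor-like polarizable continuum model of acetonitrile at B3LYP-D3(BJ)/def2-SVP, in electronic energy, raises the barrier, counted from the separated molecules, by 4.7 kcal/mol, and going from the gas phase to the SMD (solvation model based on density) continuum model of acetonitrile at B3LYP-D3(BJ)/def2-SVP, in electronic energy, raises the barrier, counted from the separated molecules, by 4.0 kcal/mol.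

Where does the step lead once the ring is closed? The path closes with a -105.2 kcal/mol reaction energy in electronic energy between the minima at the two ends of the path at ωB97M-V/def2-TZVP//B3LYP-D3(BJ)/def2-SVP in the gas phase. The calculation shows a -101.1 kcal/mol reaction energy in electronic energy between the minima at the two ends of the path at B3LYP-D3(BJ)/def2-SVP in the gas phase. The step delivers a -112.5 kcal/mol reaction energy in electronic energy between the separate, relaxed molecules of the two sides at ωB97M-V/def2-TZVP//B3LYP-D3(BJ)/def2-SVP in the gas phase. The blind forecast of -72.0 kcal/mol for the reaction energy in electronic energy between the separate, relaxed molecules of the two sides at ωB97M-V/def2-TZVP//B3LYP-D3(BJ)/def2-SVP in the gas phase was 40.5 kcal/mol too high.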